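In `Fc1cccc([C:7]2=[CH:5][CH:3]=[CH:6][C@H:2]2[SiH3:8])c1>>Fc1cccc([C:7]2=[CH:2][C@H:6]([SiH3:8])[CH:3]=[CH:5]2)c1`, the bond to be made is Si8-C6 and the bond to be broken is Si8-C2. The step drawn here, read from left to right, is a [1,5]-sigmatropic shift of a silyl group around a cyclopentadiene ring.

What does the reactant hold? Its ring has five carbons: C2, C7, C5, C3 and C6, in that order around the ring. Two double bonds are drawn in it, one between C7 and C5, the other between C3 and C6, and the single bond C3-C5 joins them into a diene with C7 and C6 as its ends. C2 closes the ring as the one saturated carbon. It carries the silyl group, Si8 with its three hydrogens, and one hydrogen of its own, and it is a stereocentre as drawn.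

What sits on the other reacting atoms? C6 is a ring neighbour of C2 and bears one hydrogen. C7, the other neighbour of C2, bears a fluorophenyl group, with the fluorine meta to the point of attachment, and no hydrogen. C3 and C5 bear one hydrogen each.

What becomes of the double bonds? C6-C3 drops to a single bond and C5-C7 drops to a single bond. C2-C7 rises to a double bond and C3-C5 rises to a double bond. No hydrogen changes its carbon, and the ring stays five-membered.

What is new in the product? In `Fc1cccc([C:7]2=[CH:2][C@H:6]([SiH3:8])[CH:3]=[CH:5]2)c1`, C6 is the saturated ring carbon, bearing Si8 and one hydrogen, and it is the stereocentre as drawn. C2 is an end of the new diene, with one hydrogen, and C7, with its fluorophenyl group, is an inner carbon of that diene.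

Electronic energies in the gas phase, barriers from the reactant at its lowest located minimum; both levels on geometries from B3LYP-D3(BJ)/def2-SVP. This step's barrier is 14.2 kcal/mol at B3LYP/def2-SVP and 14.6 kcal/mol at B3LYP-D3(BJ)/def2-SVP: it moves by +0.4 kcal/mol. The class's own record, 212 steps computed alike: a median move of -0.4 kcal/mol, eight of ten from -1.1 kcal/mol to +0.4 kcal/mol: this step lies at the upper edge of that span. A small median move, -0.4 kcal/mol: on a next step of this class computed alike allow for 0.8 kcal/mol around the barrier at B3LYP/def2-SVP with the median added: so near the sum came to the barrier at B3LYP-D3(BJ)/def2-SVP in eight of ten or more of these steps. This step's own sum, 13.8 kcal/mol, misses its barrier at B3LYP-D3(BJ)/def2-SVP by 0.8 kcal/mol: within the allowance.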